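Exam question: trace the step `C[C:6]1=[CH:2][CH2:3][S:7](=O)(=O)[CH2:1][CH:9]=[C:8]1c1ccc(F)cc1>>C/[C:6]([CH:2]=[CH2:3])=[C:8](\c1ccc(F)cc1)[CH:9]=[CH2:1].O=[S:7]=O` along its path, and state where the transition state lies and what barrier it has.

The answer starts from the structures as drawn. The reactant `C[C:6]1=[CH:2][CH2:3][S:7](=O)(=O)[CH2:1][CH:9]=[C:8]1c1ccc(F)cc1` is a seven-membered ring holding one sulfur atom and six carbon atoms. S7 carries two oxygen atoms, and its ring neighbours are the methylene carbons C1 and C3. C1 is joined to C9, which is doubly bonded to C8, and C8 carries the fluorophenyl group. C3 is joined to C2, which is doubly bonded to C6, and C6 carries the methyl group. A single bond joins C6 to C8, so the two substituted carbons are neighbours. Sulfur dioxide `O=[S:7]=O` stands on the right of the arrow beside the triene `[CH2:3]=[CH:2]/[C:6](C)=[C:8](\[CH:9]=[CH2:1])c1ccc(F)cc1`, which holds all six ring carbons as a chain. Reading the two sides against each other, C3-S7 and C1-S7 break. In the chain, C3-C2, C6-C8 and C9-C1 each rises to a double bond, while C2-C6 and C8-C9 each drops to a single bond.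

As drawn, from left to right, this step is a cheletropic loss of sulfur dioxide from a 2,7-dihydrothiepine 1,1-dioxide to a hexa-1,3,5-triene whose middle double bond is cis along the chain. In the triene that forms, the chain runs cis through the middle double bond, so the two other groups on that bond, one of them a methyl group, stand cis to each other; whether the bond is labelled E or Z depends only on the priority ranks of its groups.

Two conventions apply along the path: barriers are counted from the minimum at the reactant end of the path; unless something else is named they are given in electronic energy, in the gas phase, at B3LYP-D3(BJ)/def2-SVP, and by bond order is meant the Wiberg bond order in the IAO basis. S7 and its neighbours C1 and C3 are the atoms to watch.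

Where does the transition state lie? The transition state lies at 48% of the stretch of the path in which the bonds change. What lengths and bond orders do C3-S7 and C1-S7 have around there, and what energy does the path show? 50% into the stretch of the path in which the bonds change, the electronic energy at B3LYP-D3(BJ)/def2-SVP in the gas phase stands at 22.8 kcal/mol above the minimum at the reactant end of the path; C3-S7 is 2.31 Å long (bond order 0.29), C1-S7 is 2.54 Å long (0.18). How far have the two breaking bonds come at the transition state? The two breaking bonds have made 67% of their change in bond order at the transition state, on average: by that measure (under 40% early, over 60% late) it is late; where it lies on the way, in per cent of the stretch, is another measure.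

How high is the barrier? The calculation gives a barrier of 22.9 kcal/mol in electronic energy above the minimum at the reactant end of the path at B3LYP-D3(BJ)/def2-SVP in the gas phase. Beside it stands a barrier of 40.0 kcal/mol in electronic energy above the minimum at the reactant end of the path at ωB97M-V/def2-TZVP//B3LYP-D3(BJ)/def2-SVP in the gas phase. Along the path the bonds change in one stage.

The same two bonds, C3-S7 and C1-S7, are the ones to read beyond the crest. What is left of C3-S7 and C1-S7 there? 98% into the stretch of the path in which the bonds change, the electronic energy at B3LYP-D3(BJ)/def2-SVP in the gas phase stands at 18.8 kcal/mol above the minimum at the reactant end of the path; C3-S7 is 2.76 Å long (bond order 0.08), C1-S7 is 2.96 Å long (0.03). The point at 98% of that stretch is not the path's end: its energy stands 2.5 kcal/mol above the minimum at the product end of the path. The step carries a 16.3 kcal/mol reaction energy in electronic energy between the minima at the two ends of the path at B3LYP-D3(BJ)/def2-SVP in the gas phase. On the same geometries the more reliable ωB97M-V/def2-TZVP gives this step a reaction energy of +25.9 kcal/mol.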